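`COC(=O)c1ccc([C:4]#[N+:9][N-:1][CH:6]=[CH2:3])cc1`

To get from left to right, which bonds between C4, N9, N1, C6 and C3 have to be made and broken in `COC(=O)c1ccc([C:4]#[N+:9][N-:1][CH:6]=[CH2:3])cc1>>COC(=O)c1ccc([C:4]2=[N:9][N:1]=[CH:6][CH2:3]2)cc1`?

As drawn, from left to right, this step is a 1,5-electrocyclisation of an N-vinyl nitrile imine.

What is the molecule on the left? An open chain hangs from a benzene ring: C4 is bonded to a ring carbon, and the chain runs on through N9 and N1 to C6 and C3. C4 and N9 share a triple bond, N9 carries a formal positive charge and N1 a formal negative charge, and C6 and C3 share a double bond at the end of the chain. At the ring position opposite the chain stands a methyl ester group.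

What is the molecule on the right? It is neutral, with no formal charges. C4, N9, N1, C6 and C3 form a ring of five atoms, attached to the benzene ring through C4. This ring holds two double bonds, one between C4 and N9 and one between N1 and C6, and C3 lies between C4 and C6 as a methylene group.

Which bonds change? C4-C3 is the one new bond, and it closes the ring. No pair of atoms loses its bond entirely. C4-N9 drops to a double bond from a triple bond. N1-C6 rises to a double bond from a single bond. C6-C3 drops to a single bond.

What sits at the reacting atoms? C4, one end of the new bond, carries the benzene ring and no hydrogen. C3, the other end, is a terminal methylene carbon on the left, with two hydrogens. C6 carries one hydrogen, and N1 and N9 carry none.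

All energies are electronic energies in the gas phase; reaction energies are differences between the reactant and the product, each at its lowest located minimum; one set of geometries, optimised at B3LYP-D3(BJ)/def2-SVP, serves both levels.

For this step the calculation gives a reaction energy of -37.4 kcal/mol at B3LYP-D3(BJ)/def2-SVP and of -49.9 kcal/mol at ωB97M-V/def2-TZVP: a shift of -12.5 kcal/mol.

For this class (133 counted steps), the shift has its median at -11.2 kcal/mol; -12.4 kcal/mol to -10.3 kcal/mol holds eight of ten; this step is among those counted and lies under that span.

On a further step of the class, the class's rule gives that step's reaction energy at ωB97M-V/def2-TZVP as the one at B3LYP-D3(BJ)/def2-SVP less 11.2 kcal/mol; 1.2 kcal/mol is the margin (how far that span reaches from its median); such a margin covers the move from one level to the other and says nothing of the error left at the second.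

On this step: -37.4 kcal/mol less 11.2 kcal/mol gives -48.6 kcal/mol, where ωB97M-V/def2-TZVP gives -49.9 kcal/mol; the difference, 1.3 kcal/mol, is outside the margin.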